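Which bonds have to be made, and which have to give up order, in `COC(=O)[N-:3][N+:5](C)=[CH2:4].CS[C:9]#[CH:2]>>COC(=O)[N:3]1[N:5](C)[CH2:4][C:9](SC)=[CH:2]1`?

The step drawn here, read from left to right, is a 1,3-dipolar cycloaddition of an azomethine imine to an alkyne.

Two bonds form, C4-C9 and N3-C2, and each joins an atom of one molecule to an atom of the other. C4-N5 drops to a single bond. C9-C2, a triple bond in the alkyne, becomes a double bond.

What does each molecule bring to these bonds? The azomethine imine `[CH2:4]=[N+:5](C)[N-:3]C(=O)OC` has its three reacting atoms in a row: N3, N5 and C4. N3 carries the negative formal charge and a methoxycarbonyl group. N5 carries the positive formal charge and a methyl group, and C4 is a methylene end. The alkyne `[CH:2]#[C:9]SC` brings two atoms: C9 bears a methylthio group, and C2 bears a hydrogen.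

What is new in the product `COC(=O)[N:3]1[CH:2]=[C:9](SC)[CH2:4][N:5]1C`? It has a five-membered ring of N3, N5, C4, C9 and C2. N3 and N5 carry no formal charge there, C2 now bears N3 beside its hydrogen, and C9 now bears the methylene C4 beside its methylthio group.

Both barriers count from the separated molecules, at B3LYP-D3(BJ)/def2-SVP, with geometries and harmonic frequencies of that level, as ideal gases at 298.15 K and 1 atm each; in this class two molecules meet at the saddle point. From electronic to Gibbs free energy a barrier adds three changes: zero-point energy, thermal enthalpy, and entropy times minus the temperature. This step shows 2.4 kcal/mol as electronic barrier and 15.7 kcal/mol in free energy, hence a correction of +13.3 kcal/mol. By itself the entropy term is +12.7 kcal/mol: two molecules that moved freely are one unit at the saddle point, and that motion is now vibration. 392 steps counted for the class: a median correction of +13.9 kcal/mol, four in five between +12.7 kcal/mol and +15.4 kcal/mol; this step's correction lies inside that range. For a further step of the class: its electronic barrier plus 13.9 kcal/mol, margin 1.5 kcal/mol: enough in at least four of five counted steps. Here: 16.3 kcal/mol by the sum, 15.7 kcal/mol by the calculation: 0.6 kcal/mol apart, inside the margin.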